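Read the bonds to be made and broken off `C[N+:2](C)([C@@H:6](C1OCCO1)[CH:8]=[CH2:4])[O-:1]>>C[N:2](C)[O:1][CH2:4]/[CH:8]=[CH:6]/C1OCCO1`. As drawn, from left to right, this step is a [2,3]-Meisenheimer rearrangement of an allylic amine oxide. Which bonds are they? C4-O1 forms, and C6-N2 breaks.

What do you have on the left? The reactant, `[CH2:4]=[CH:8][C@H:6](C1OCCO1)[N+:2](C)(C)[O-:1]`, carries formal charges: N2 bears the positive one and O1, bonded to N2, the negative one. N2 also carries two methyl groups and C6. What sits on C6? You find one hydrogen, a vinyl group made of C8 and C4, and a carbon of a five-membered ring. That ring carbon lies between the ring's two oxygen atoms. C6 is a stereocentre as drawn, and C4 is the methylene end of the vinyl group.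

What do you have on the right? In the product, `C[N:2](C)[O:1][CH2:4]/[CH:8]=[CH:6]/C1OCCO1`, O1 links N2 to C4, and neither N2 nor O1 bears a formal charge. C4-C8 drops to a single bond, and C8-C6 rises to a double bond, drawn trans. C6 now bears one hydrogen and the ring carbon.

The zero of every barrier is the reactant at its lowest located minimum; the barriers told here are electronic energies, all at B3LYP-D3(BJ)/def2-SVP; a solvent model enters by single points alone, on the geometries optimised in the gas phase. The barrier of this step is 14.0 kcal/mol in a conductor-like polarizable continuum model of acetonitrile, 12.5 kcal/mol in the SMD (solvation model based on density) continuum model of acetonitrile; the shift with the change of model is -1.5 kcal/mol. In the class as counted, 89 steps, this change of model moves the barrier by -1.0 kcal/mol in the median; -1.5 kcal/mol to -0.8 kcal/mol covers eight of ten steps; this step does not belong to those counted and lies at the lower edge of that span. With a further step of the class in view, to get the barrier in the SMD model of acetonitrile, take 1.0 kcal/mol off the one in the conductor-like model of acetonitrile; the margin that goes with the estimate is 0.5 kcal/mol, the farthest that the span runs from its median; the margin speaks of the shift alone and leaves open whether either model is right. On the present step 14.0 kcal/mol less 1.0 kcal/mol comes out at 13.0 kcal/mol, while the SMD model of acetonitrile gives 12.5 kcal/mol, so that 0.5 kcal/mol lies between the two, inside the margin; with nothing taken off the gap would be 1.5 kcal/mol. On the same geometries the more reliable ωB97M-V/def2-TZVP puts this step's gas-phase barrier 11.0 kcal/mol higher than B3LYP-D3(BJ)/def2-SVP does.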